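Which bonds change in the reaction below, where on its path does the transition state lie, and how high is the barrier?

In `CO[C:1]1=[CH:6][C@@H:2](c2cccnc2)[C:4]1=O>>CO[C:1](/[CH:6]=[CH:2]/c1cccnc1)=[C:4]=O`, the methoxy group sits on C1 and the pyridyl group sits on C2, which also bears one hydrogen. C6, the carbon between C1 and C2, bears one hydrogen of its own, and C4 is the carbonyl carbon, bonded to C1 and to C2. The reactant holds one four-membered carbon ring. Going round it, C1 is double-bonded to C6, C6 is singly bonded to C2, C2 is singly bonded to C4, and C4 is singly bonded to C1. On the right-hand side of the arrow that ring is gone and the carbons form an open chain. C2 and C4 share no bond there, so C4-C2 breaks. C4 now stands between C1 and its oxygen with a double bond on each side, so C4-C1 rises to a double bond. C6-C2 rises to a double bond as well, and C1-C6 drops to a single bond. C1 keeps the methoxy group and C4 keeps its oxygen. The pyridyl group and C1 stand trans across the C6-C2 double bond. One bond breaks, no bond forms, and three bonds change their order.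

As drawn, from left to right, this step is an electrocyclic ring opening of a cyclobutenone to a vinylketene.

From these structures one would expect the two substituents to matter for the barrier. The forecaster reasoned that the methoxy group would act as a donor on C1 and, mistakenly, that this would stabilise the ketene (an alkoxy group on that carbon in fact destabilises a ketene). It expected the barrier to be lower on that account than in the parent ring. The forecaster thought that the pyridyl group on C2 would stabilise the developing alkene by conjugation. On the forecaster's reasoning, both effects should ease the climb, though the breaking bond would still have to stretch before the ketene could form. The forecaster assumed that the opening would release energy, so the transition state should come early. It also reasoned that a concerted opening would have no intermediate, so the path should run in one stage.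

Now to the path itself. What follows is electronic energy at B3LYP-D3(BJ)/def2-SVP in the gas phase wherever nothing else is named, with each barrier counted from the minimum at the reactant end of the path. For the bonds, bond orders are Wiberg bond orders in the IAO basis.

Near the reactant end of the stretch, the atoms to look at are C2 and C4, the pair whose bond breaks. 2% into the stretch of the path in which the bonds change, the electronic energy at B3LYP-D3(BJ)/def2-SVP in the gas phase stands at 8.1 kcal/mol above the minimum at the reactant end of the path; C4-C2 is 1.66 Å long (bond order 0.83).

Where on this stretch does the transition state lie? The transition state lies at 58% of the stretch of the path in which the bonds change. The bond C4-C2 has its own mark on the same stretch: C4-C2 reaches half of its change at 50% of that stretch. The blind forecast that the transition state would be early does not hold: judged by how far the bond changes have come, the transition state is late.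

How high does the transition state stand? The climb comes out as a barrier in electronic energy above the minimum at the reactant end of the path at B3LYP-D3(BJ)/def2-SVP in the gas phase that comes to 23.5 kcal/mol. Beside that figure stands a barrier in electronic energy above the minimum at the reactant end of the path at ωB97M-V/def2-TZVP//B3LYP-D3(BJ)/def2-SVP in the gas phase that comes to 29.1 kcal/mol. The blind forecast of 24.0 kcal/mol for the barrier in electronic energy above the minimum at the reactant end of the path at B3LYP-D3(BJ)/def2-SVP in the gas phase was 0.5 kcal/mol too high, which counts as a hit.

Then the profile as a whole: the blind forecast that the path would run in one stage holds: the path has a single stage.

Beyond the transition state, the pair C2 and C4 is worth a second look. 96% into the stretch of the path in which the bonds change, the electronic energy at B3LYP-D3(BJ)/def2-SVP in the gas phase stands at 17.4 kcal/mol above the minimum at the reactant end of the path; C4-C2 is 2.58 Å long (bond order 0.11). The point at 96% of that stretch is not the path's end: its energy stands 10.7 kcal/mol above the minimum at the product end of the path. The calculation assigns the step a reaction energy in electronic energy between the minima at the two ends of the path at B3LYP-D3(BJ)/def2-SVP in the gas phase that comes to 6.7 kcal/mol. At this level and between these minima, the forecaster's guess that the opening would release energy does not hold.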